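`C[C:5]1=[CH:6]C[CH:9]=[CH:8]1.O=C[CH:7]=[CH2:3]`

Read off the drawings: the two rings differ only in the group on C5, methyl in `C[C:5]1=[CH:6]C[CH:9]=[CH:8]1` and chloro in `Cl[C:5]1=[CH:6]C[CH:9]=[CH:8]1`, and both meet `[CH2:3]=[CH:7]C=O`. Each ring has five atoms as drawn, with double bonds between C5 and C6 and between C8 and C9. C6 and C9 are the two ends of that diene, joined through the ring methylene. In the aldehyde partner, C7 carries the aldehyde carbon and C3 is the methylene end. Two bonds form: C6-C7 and C9-C3. In the product C5-C8 rises to a double bond, while C6-C5, C8-C9 and C7-C3 each drop to a single bond. The varied group therefore stands on an atom that makes no new bond to the partner, directly next to C6, which does.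

The forecaster expected the barrier to depend mainly on how well the ring pushes electron density toward the aldehyde partner. It reasoned that methyl on C5 would donate density and raise the filled frontier orbital of the ring. It thought chlorine would pull density away inductively and leave a less nucleophilic ring. The forecaster judged methyl the slightly larger group beside C6, but it expected the donation to outweigh that extra size. The forecaster concluded that the methyl member would have the lower barrier, and it guessed a size for the gap.

Unless something else is named, an energy here is an electronic energy at ωB97M-V/def2-TZVP on geometries from B3LYP-D3(BJ)/def2-SVP in the gas phase, and a barrier is counted from the separated molecules. The blind forecast that the methyl member would have the lower barrier holds: the barrier in electronic energy above the separated molecules at ωB97M-V/def2-TZVP//B3LYP-D3(BJ)/def2-SVP in the gas phase for the methyl member, 11.6 kcal/mol, is lower than that for the chloro member, 13.4 kcal/mol. As for the gap, the blind forecast of 1.5 kcal/mol for the gap by which the methyl member would lie below the other, both barriers taken in electronic energy above the separated molecules at ωB97M-V/def2-TZVP//B3LYP-D3(BJ)/def2-SVP in the gas phase, came out 0.3 kcal/mol too small, which counts as a hit. Going from methyl to chloro, the barrier in electronic energy above the separated molecules at ωB97M-V/def2-TZVP//B3LYP-D3(BJ)/def2-SVP in the gas phase of the chloro member lies 1.8 kcal/mol above that of the methyl member.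

Now the transition states. The bond orders are of Wiberg's kind, in the IAO basis, at B3LYP-D3(BJ)/def2-SVP. Start with C6-C7, the new bond on the atom next to C5. C6-C7 at the transition state of the methyl member, 2.65 Å, is longer than that bond at the transition state of the chloro member, 2.56 Å. Then C9-C3, where C9 stands two bonds from C5. C9-C3 at the transition state of the methyl member, 1.99 Å, is shorter than that bond at the transition state of the chloro member, 2.03 Å. Each member's own pair of new bonds comes next. At the transition state of the methyl member, C9-C3 is further along than C6-C7, and at the transition state of the chloro member, C6-C7 is less advanced than C9-C3. The two members are about the same in the share of its change in bond order that C6-C7 has made and the share of its change in bond order that C9-C3 has made, all at the transition state. On the position along the path, the transition state is early in both members.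

At the end of the step, the reaction energy in electronic energy between the separate, relaxed molecules of the two sides at ωB97M-V/def2-TZVP//B3LYP-D3(BJ)/def2-SVP in the gas phase for the methyl member, -29.5 kcal/mol, and that for the chloro member, -29.3 kcal/mol, are about the same.

Does the barrier go along with the C6-C7 distance here?

In this pair the lower barrier in electronic energy above the separated molecules at ωB97M-V/def2-TZVP//B3LYP-D3(BJ)/def2-SVP in the gas phase goes with the longer C6-C7 distance at the transition state.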